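Start with the groups in `Cl[C:8]([CH+]/C=[CH:9]/[c:1]1ccccc1)=[CH2:2]>>Cl[C+:8]1C=C[C@@H:9]([c:1]2ccccc2)[CH2:2]1`: a chlorine sits on C8, right next to the methylene end C2, and a phenyl group sits on C9, the other end of the chain, attached through its ring carbon C1.

As drawn, from left to right, this step is a 4 pi electrocyclic ring closure of a pentadienyl cation.

The reactant is an open chain of five carbons: C2, C8, two unlabelled carbons and C9. C2 carries two hydrogens and is joined to C8 by a double bond. C8 carries no hydrogen; it holds the chlorine, C2 and the neighbouring unlabelled carbon. That neighbour carries one hydrogen and the formal positive charge. The second unlabelled carbon also carries one hydrogen, and it is joined to its neighbour by a single bond and to C9 by a double bond, drawn trans. C9 carries one hydrogen and the phenyl group, and the phenyl ring is drawn the same on both sides of the arrow.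

The reacting atoms are the two chain ends, C2 and C9. Neither holds the formal charge in the reactant. The chlorine stands one carbon in from C2, while the phenyl group stands directly on C9.

C2-C9 forms and closes the chain. C2-C8 drops to a single bond in the same step, as does the double bond between C9 and its unlabelled neighbour. The product is a ring of five carbons, with C2 as a ring methylene. C9 is now a stereocentre bearing its hydrogen and the phenyl group, C8 bears the formal positive charge beside its chlorine, and the ring double bond lies between the two unlabelled carbons.

Counted from the reactant at its lowest located minimum: electronic energies, gas phase, geometries from B3LYP-D3(BJ)/def2-SVP throughout. The barrier of this step: 20.0 kcal/mol at B3LYP/def2-SVP; 17.7 kcal/mol at B3LYP-D3(BJ)/def2-SVP; the move, -2.3 kcal/mol. The 188 steps of its class computed alike show -1.3 kcal/mol in the median for that change, eight of ten between -2.4 kcal/mol and -0.2 kcal/mol: this step lies inside that span. A next step of this class computed alike: its barrier at B3LYP/def2-SVP plus the class's median, give or take 1.1 kcal/mol, is what to expect at B3LYP-D3(BJ)/def2-SVP: it held in eight of ten or more of these steps. This step's own sum, 18.7 kcal/mol, misses its barrier at B3LYP-D3(BJ)/def2-SVP by 1.0 kcal/mol: within the allowance; without the median added the miss is 2.3 kcal/mol; this step is itself among the 188 steps counted.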